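Notes on `N#Cc1cccc([C@H:5]2[CH:1]=[CH:2][CH2:3][N:7]=[N:8]2)c1>>N#Cc1cccc(/[CH:5]=[CH:1]\[CH:2]=[CH2:3])c1.[N:7]#[N:8]`, reacting atoms first: C5 carries one hydrogen and an aryl ring, and that ring has a cyano group meta to C5. C5 is also the stereocentre of the molecule as drawn. C3 is a methylene with two hydrogens and no substituent. Next to these carbons stand C1 and C2, each with one hydrogen and joined by the ring's carbon-carbon double bond, and N7 and N8, joined by a double bond.

As drawn, from left to right, this step is a retro-Diels-Alder loss of dinitrogen from a 3,6-dihydropyridazine to a diene.

The left side is one molecule, the dihydropyridazine with its aryl substituent at C5. The right side is two molecules: the open-chain diene, with the aryl ring at its C5 end, and dinitrogen, made of N7 and N8. C5-N8 breaks and C3-N7 breaks, and these are the two bonds that tie the nitrogens to carbon. C5-C1 rises to a double bond, C2-C3 rises to a double bond, C1-C2 drops to a single bond, and N7-N8 rises to a triple bond. C3 ends up as the terminal methylene of the diene. The new C5-C1 double bond is drawn cis, with the aryl ring and C2 on the same side. C5 is no stereocentre in the product.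

Each reaction energy is taken between the separate, relaxed molecules of the two sides; the comparison is of electronic energies in the gas phase; the two levels differ in how the energy is computed, not in the structures: the geometries are those of B3LYP-D3(BJ)/def2-SVP. At B3LYP-D3(BJ)/def2-SVP this step's reaction energy is -34.7 kcal/mol; at B3LYP-D3(BJ)/def2-TZVP it is -41.0 kcal/mol: the reaction energy shifts by -6.3 kcal/mol. In this class, with 345 steps counted, shifts run from -6.6 kcal/mol to -5.5 kcal/mol in eight cases of ten, with a median of -6.1 kcal/mol; this step, one of those counted, lies inside that span. As to a further step of the class, the reaction energy at B3LYP-D3(BJ)/def2-TZVP is estimated as the one at B3LYP-D3(BJ)/def2-SVP less 6.1 kcal/mol, usually to within 0.6 kcal/mol (how far that span reaches from its median); what the margin covers is the shift's spread among the counted steps, not the error of either level. Applied to this step, the rule turns -34.7 kcal/mol into -40.8 kcal/mol (less 6.1 kcal/mol); the value computed at B3LYP-D3(BJ)/def2-TZVP is -41.0 kcal/mol, 0.2 kcal/mol away, inside the margin.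

How often such an estimate holds was counted on some computed cases of the class; for further cases it may hold less often.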